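`C1C[C@H:3]2[N:4]=[N:8][C@@H:6]1[CH:9]=[N:2]2>>C1C[CH:3]=[N:2][CH:9]=[CH:6]1.[N:8]#[N:4]`

`CCS[C@H]1C[C@H:6]2[CH:9]=[N:2][C@@H:3]1[N:4]=[N:8]2>>CCS[C@H]1C[CH:6]=[CH:9][N:2]=[CH:3]1.[N:8]#[N:4]`

Each of the two reactions drawn here, read from left to right, is a retro-Diels-Alder loss of dinitrogen from the bridged adduct of an azine and an alkene or allene.

The hydrogen member and the ethylthio member share one reacting core. Each reactant is a bridged bicycle in which two bridgehead carbons are joined by three bridges of two atoms each. The bridgeheads are C3 and C6. One bridge is the nitrogen pair N4 and N8, joined by a double bond. A second is N2 and C9, also joined by a double bond, with N2 on C3 and C9 on C6. The third is a pair of saturated carbons. In both members C6-N8 and N4-C3 break, and no pair of atoms that stood apart becomes bonded. N8-N4 rises to a triple bond. C3-N2 and C6-C9 each rise to a double bond, and N2-C9 drops to a single bond. The one change lies in the saturated bridge. In the hydrogen member both of its carbons carry hydrogens alone. In the ethylthio member the bridge carbon bonded to C3 carries an ethylthio group, attached through sulfur, in place of one hydrogen. That carbon neither gains nor loses a bond in the drawing, and it stands next to C3, an atom that loses its bond to N4. The products of each member are dinitrogen, from N4 and N8, and a six-membered ring holding one nitrogen. In the ethylthio member that ring keeps the group on its saturated carbon.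

Two barriers that lie 1.0 kcal/mol or less apart count as too close to call; the zero of both barriers is the reactant at its lowest located minimum; the kind of energy and the level stay the same throughout: electronic energy, at B3LYP-D3(BJ)/def2-SVP; each structure is the one optimised in the gas phase, with the solvent model added by a single-point calculation.

In the gas phase one finds a barrier of 7.7 kcal/mol for the hydrogen member and of 6.7 kcal/mol for the ethylthio member: the two lie 1.0 kcal/mol apart, too close to call.

In a conductor-like polarizable continuum model of toluene the calculation gives 8.8 kcal/mol for the hydrogen member and 7.7 kcal/mol for the ethylthio member: the two lie 1.1 kcal/mol apart, and the ethylthio member has the lower barrier.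

Going from the gas phase to the conductor-like model of toluene, the barrier of the hydrogen member moves by +1.1 kcal/mol, that of the ethylthio member by +1.0 kcal/mol: the gap (the ethylthio member's barrier less the hydrogen member's) goes from -1.0 kcal/mol to -1.1 kcal/mol and so moves by 0.1 kcal/mol.

Over 416 counted pairs, made of 385 reactions of this class, the median size of a barrier's move is 1.0 kcal/mol, that of a gap's move 0.1 kcal/mol; 0.2 kcal/mol or less is the move of eight gaps in ten; of the 71 pairs whose gap is called in the gas phase, the order in the conductor-like model of toluene is the same in 58, the reverse in none and too close to call in 13; this pair is one of those counted.

With a further pair of the class in view, the gap in the conductor-like model of toluene is usually found within 0.2 kcal/mol of the gap in the gas phase; against a gap's 0.1 kcal/mol, a barrier's own median move is 1.0 kcal/mol: twice as much or more; what is counted is what the change of medium does to a pair's gap, not the error of the continuum model.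

This pair's gap moves by 0.1 kcal/mol, within the allowance of 0.2 kcal/mol; and an order that cannot be called in the gas phase is called in the conductor-like model of toluene: the lower barrier is the ethylthio member's.

How often such an estimate holds was counted on some computed cases of the class; for further cases it may hold less often.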